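`C1CO[B:5]([CH2:3][CH:6]=[CH2:1])O1.C=C[CH:8]=[O:7]`

The ring of atoms in which the bonds change has six members, C1, C6, C3, B5, O7 and C8, and it spans both partners of this step: `C1CO[B:5]([CH2:3][CH:6]=[CH2:1])O1.C=C[CH:8]=[O:7]>>C=C[C@@H:8]([CH2:1][CH:6]=[CH2:3])[O:7][B:5]1OCCO1`. As drawn, from left to right, this step is an allylboration of an aldehyde.

On the left stand two molecules. One is `[CH2:1]=[CH:6][CH2:3][B:5]1OCCO1`, the allyl boronic ester of ethylene glycol, built on a five-membered ring. Its allyl chain runs from the methylene carbon C3, bonded to boron B5, through C6 to the terminal methylene carbon C1. The other is `C=C[CH:8]=[O:7]`, acrolein, whose aldehyde carbon C8 carries a vinyl group and is double-bonded to oxygen O7. On the right stands one molecule, `[CH2:3]=[CH:6][CH2:1][C@H:8](C=C)[O:7][B:5]1OCCO1`, a borate ester in which O7 links the new carbon chain to boron.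

The new bond C1-C8 joins the terminal methylene carbon of the allyl chain to the aldehyde carbon, and the new bond B5-O7 joins boron to the aldehyde oxygen. C3-B5 breaks. C1-C6 drops to a single bond, C6-C3 rises to a double bond, and O7-C8 drops to a single bond. The product holds two vinyl groups: the one from acrolein on C8, and a new one made of C6 and C3, linked to C8 through C1. C8 is a stereocentre in the product, drawn with one configuration.

Each reaction energy is the difference between the separate, relaxed molecules of the two sides: what the product side has, less what the reactant side has; geometries, harmonic frequencies and energies are all computed at B3LYP-D3(BJ)/def2-SVP in the gas phase; in this class two molecules become one; each species counts as an ideal gas at 1 atm, 298.15 K. In electronic energy the reaction energy is -40.3 kcal/mol, in free energy -22.2 kcal/mol: this step's correction comes to +18.1 kcal/mol. The entropy term alone comes to +15.0 kcal/mol: the product is one molecule where two moved and turned freely, and that motion is now vibration; zero-point energy and thermal enthalpy make up the other +3.1 kcal/mol of the correction. Across all classes, over 22,021 computed steps in which two molecules become one (none larger than 28 non-hydrogen atoms), +18.1 kcal/mol is the median correction, and from +16.1 kcal/mol to +19.7 kcal/mol lie four in five; where no class is known, add 18.1 kcal/mol to the electronic reaction energy and keep a margin of 2.0 kcal/mol. That margin comes from the classes counted, most of them cycloadditions, and does not hold for every class: many steps that join two molecules add only about 15 kcal/mol. For the 98 steps counted in this class alone the correction has a median of +16.9 kcal/mol and spans +15.9 kcal/mol to +18.5 kcal/mol in four cases of five; this step lies inside that range. The finer rule puts the reaction energy in free energy of a further step of the class at its electronic reaction energy plus 16.9 kcal/mol, margin 1.6 kcal/mol, that range's farthest reach from its median; what the margin covers is the correction's spread, not the error of a reaction energy. For this step the coarser estimate, -22.2 kcal/mol, meets the computed value to the tenth. By the class's median, -40.3 kcal/mol plus 16.9 kcal/mol, the estimate for this step is -23.4 kcal/mol: a gap of 1.2 kcal/mol to the computed -22.2 kcal/mol, inside the class's margin of 1.6 kcal/mol; on this step the rule by the count of molecules is the closer of the two.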